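Bonds to track, by label, in `CC([C:4]([O-:9])=O)(N1Cc2cc(c(cc2NC1=O)C(F)(F)F)F)C.[CH3:7][Br:8]>>C(F)(c1c(cc2c(NC(N(C2)C(C)([C:4]([O:9][CH3:7])=O)C)=O)c1)F)(F)F.[Br-:8]`: O9-C7 forms and C7-Br8 breaks. O9 is the carboxylate oxygen on C4 of the substrate, and C7 is the methyl carbon of the bromomethane. O9 bears the formal negative charge in the reactant, Br8 bears it as bromide in the product, and the product side shows a methyl ester at C4.

As drawn, the step is a displacement of halide from an alkyl halide by a carboxylate.

Note for later: one saddle point, several correct barriers. So what do I have to pin down each time I quote one? How high is the saddle point? What happens to that height when the kind of energy changes? And where does the count begin for two partners?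

Gas-phase electronic energy is meant, measured from the separated molecules, except where stated. The energies and coordinates stem from the neural network potential OrbMol v2. For this displacement, the saddle point carries a 3.6 kcal/mol barrier above the isolated molecules, in electronic energy. A single starting conformer underlies the barrier.

Now the next kind of energy on my list. The low-mode treatment after Grimme gives each vibration an entropy between that of a harmonic oscillator and that of a free rotor, closer to the rotor the softer the vibration, while zero-point energy and enthalpy stay harmonic. With that treatment the same saddle point has a 15.5 kcal/mol barrier above the separate molecules, in free energy (1 atm, 298 K, low modes treated after Grimme). The barrier measured from the separated molecules rises by 11.9 kcal/mol when free energy takes the place of electronic energy.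

Now the zero. Two partners can be counted apart, as above, or as the pair they form when they meet. On that second count the saddle point carries a 14.2 kcal/mol barrier above the complex of the two partners, in electronic energy. Counting from the two partners' complex instead of the separated molecules puts 10.6 kcal/mol on the electronic barrier. Switching to free energy on the same count, the saddle point has a 15.5 kcal/mol barrier above the complex of both partners, in free energy. The potential approximates ωB97M-V/def2-TZVPD.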